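`CC(=O)Oc1c[c:9]([O:10][CH2:2][CH:6]=[CH2:5])[cH:4][cH:7][cH:11]1>>CC(=O)OC1=C[C:9](=[O:10])[C@H:4]([CH2:5][CH:6]=[CH2:2])[CH:7]=[CH:11]1`

`CSc1c[c:9]([O:10][CH2:2][CH:6]=[CH2:5])[cH:4][cH:7][cH:11]1>>CSC1=C[C:9](=[O:10])[C@@H:4]([CH2:5][CH:6]=[CH2:2])[CH:7]=[CH:11]1`

Taken from left to right as drawn, the one reaction is a Claisen-type [3,3]-sigmatropic rearrangement of an allyl vinyl or allyl aryl ether, sulfide or amine and so is the other.

The acetoxy member and the methylthio member share all their labelled atoms and the same changes among them. On the left-hand side of each stands an allyl aryl ether: O10 links ring carbon C9 to the allyl chain, in which C2 is the methylene on oxygen and C5 the terminal methylene. On the right-hand side of each stands a six-membered ring ketone with an allyl chain on a ring carbon. That carbon is C4, which carries one hydrogen, and the chain is now attached through C5, with C2 at its terminus. The right-hand side has the new bond C4-C5, and O10-C2 is gone from it. C9-O10, C2-C6 and C7-C11 each rise to a double bond. C6-C5, C4-C9 and C4-C7 each drop to a single bond. The one group changed is the ring substituent, acetoxy in the acetoxy member and methylthio in the methylthio member. On the left-hand side it stands on an unlabelled ring carbon next to C11, and one unlabelled ring carbon separates it from C9. On the right-hand side its carbon is singly bonded to C11 and doubly bonded to that same unlabelled carbon.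

Only the medium changes; the reaction energies stay electronic and at B3LYP-D3(BJ)/def2-SVP; both reaction energies are defined alike: the difference between the reactant and the product, each at its lowest located minimum, with the left-hand side subtracted; lower means more negative or less positive, and a lower member is named only where the two differ by more than 1.0 kcal/mol; the structures of reactants and products were optimised once, in the gas phase, and both media use them.

The reaction energies in the gas phase are 9.6 kcal/mol (the acetoxy member) and 6.6 kcal/mol (the methylthio member); the two differ by 3.0 kcal/mol, with the methylthio member the lower.

The acetoxy member has a reaction energy of 7.0 kcal/mol in a conductor-like polarizable continuum model of acetonitrile, the methylthio member one of 4.5 kcal/mol, so that the methylthio member lies 2.5 kcal/mol lower.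

On paper, the methylthio member's reaction forwards and the acetoxy member's backwards add up to an exchange, whose energy is the methylthio member's reaction energy less the acetoxy member's.

The step from the gas phase to the conductor-like model of acetonitrile changes the reaction energy of the acetoxy member by -2.6 kcal/mol and that of the methylthio member by -2.1 kcal/mol; that takes the difference from -3.0 kcal/mol to -2.5 kcal/mol: a change of 0.5 kcal/mol.

For 1,477 pairs from 1,515 reactions of the class, by size, reaction energies shift by 1.1 kcal/mol in the median and differences change by 0.5 kcal/mol; eight in ten differences change by no more than 1.1 kcal/mol; for the 1,083 pairs that can be ranked in the gas phase, the ranking in the conductor-like model of acetonitrile is the same in 952, reversed in none and too close to call in 131; this pair is part of that count.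

If the pair is a new one of this class, the difference in the conductor-like model of acetonitrile can be put equal to the one in the gas phase, a rule that is off by 1.1 kcal/mol or less eight times out of ten; the lower member stays the lower in 952 of 1,083 pairs that can be ranked; single reaction energies are shifted at least twice as much, 1.1 kcal/mol against 0.5 kcal/mol in the median; whether the continuum model is right in itself, these counts do not say.

The rule, applied to this pair, misses by 0.5 kcal/mol, within the 1.1 kcal/mol allowed; the methylthio member stays the lower member, in the gas phase and in the conductor-like model of acetonitrile.

How often such an estimate holds was counted on some computed cases of the class; for further cases it may hold less often.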